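I start with what is drawn. One molecule is `Br/[CH:9]=[CH:1]/[CH:6]=[CH2:8]`, a chain of four carbons, C9, C1, C6 and C8. C9 carries the bromine. C8 is a plain methylene end. The other molecule is `C[C:4]1=[CH:2]CCC1=O`, a five-membered ring with a ketone. C4 carries a methyl group and sits next to the carbonyl carbon. C2 is its partner in the double bond and carries one hydrogen.

Now the product, `C[C@:4]12C(=O)CC[C@H:2]1[CH2:8][CH:6]=[CH:1][C@@H:9]2Br`. I trace the bonds one at a time. C8-C2 forms. C9-C4 forms. C6-C1 rises to a double bond. C8-C6 drops to a single bond. C1-C9 drops to a single bond. C2-C4 drops to a single bond. So a new six-membered carbocycle is fused to the old ring, and C4 ends up bonded to four carbons, with the bromine on the neighbouring C9.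

At the saddle point the reacting atoms form a ring of six atoms, and its shape is exo. The geometries were optimised at B3LYP-D3(BJ)/def2-SVP, the saddle point and the minima on both sides. Every other level is a single point on those geometries.

How high is the barrier? How much does the reaction give back? And how far does each number depend on the level named with it?

I fix the convention before any energy: what follows is electronic energy at B3LYP-D3(BJ)/def2-SVP in the gas phase wherever nothing else is named, with each barrier counted from the separated molecules. The geometry's own level gives a 15.0 kcal/mol barrier in electronic energy above the separated molecules at B3LYP-D3(BJ)/def2-SVP in the gas phase. With it comes a reaction energy in electronic energy between the separate, relaxed molecules of the two sides at B3LYP-D3(BJ)/def2-SVP in the gas phase that comes to -37.8 kcal/mol.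

I keep the basis set and take the next level. Here I find a 28.2 kcal/mol barrier in electronic energy above the separated molecules at B3LYP/def2-SVP//B3LYP-D3(BJ)/def2-SVP in the gas phase. As for the shift, set against B3LYP-D3(BJ)/def2-SVP, B3LYP/def2-SVP//B3LYP-D3(BJ)/def2-SVP raises the barrier, counted from the separated molecules, by 13.2 kcal/mol, both in electronic energy in the gas phase. The reaction side shows a reaction energy in electronic energy between the separate, relaxed molecules of the two sides at B3LYP/def2-SVP//B3LYP-D3(BJ)/def2-SVP in the gas phase that comes to -24.4 kcal/mol.

Next level in line. The single points yield a 28.4 kcal/mol barrier in electronic energy above the separated molecules at B3LYP/6-31G(d)//B3LYP-D3(BJ)/def2-SVP in the gas phase. Set against B3LYP-D3(BJ)/def2-SVP, B3LYP/6-31G(d)//B3LYP-D3(BJ)/def2-SVP raises the barrier, counted from the separated molecules, by 13.4 kcal/mol, both in electronic energy in the gas phase.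

Now the other basis set. The result is a 19.5 kcal/mol barrier in electronic energy above the separated molecules at B3LYP-D3(BJ)/def2-TZVP//B3LYP-D3(BJ)/def2-SVP in the gas phase. Set against B3LYP-D3(BJ)/def2-SVP, B3LYP-D3(BJ)/def2-TZVP//B3LYP-D3(BJ)/def2-SVP raises the barrier, counted from the separated molecules, by 4.4 kcal/mol, both in electronic energy in the gas phase.

Two levels remain. For one, set against B3LYP-D3(BJ)/def2-SVP, ωB97X-D/def2-TZVP//B3LYP-D3(BJ)/def2-SVP raises the barrier, counted from the separated molecules, by 8.4 kcal/mol, both in electronic energy in the gas phase. For the other, set against B3LYP-D3(BJ)/def2-SVP, ωB97M-V/def2-TZVP//B3LYP-D3(BJ)/def2-SVP raises the barrier, counted from the separated molecules, by 7.3 kcal/mol, both in electronic energy in the gas phase.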